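`[H]/[N:4]=[CH:9]/C=C.C=[N:2][C:6](=C)C`

Which bonds have to be made and broken among N2, N4, C6 and C9 in `[H]/[N:4]=[CH:9]/C=C.C=[N:2][C:6](=C)C>>C=C[CH:9]([N:2]=C)[NH:4][C:6](=C)C`? This step is classed by the bonds that change in it: two carbon-nitrogen bonds form, a carbon-nitrogen bond breaks and a carbon-nitrogen double bond becomes a single bond; the other members are steps that start from two molecules, taken from a public data set and computed anew, that share this pattern. Of a structure only the changing bonds, and which of them have an atom in common, decide on membership; 10 non-hydrogen atoms is the largest member's size.

Now put your finger on the atoms. What does each molecule bring? In `[H]/[N:4]=[CH:9]/C=C`, C9 carries a hydrogen and a vinyl group and is double-bonded to N4, and N4 carries a hydrogen of its own. In `C=[N:2][C:6](=C)C`, N2 holds a methylene end by a double bond and C6 by a single bond, and C6 bears a methyl group and a second methylene end, attached by a double bond.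

What has to happen between them? N2-C9 forms, and this new bond joins the two molecules. C6-N2 breaks and C6-N4 forms in the same step, which hands C6, with its methyl group and its methylene end, from N2 over to N4. C9-N4 drops to a single bond.

And what is new in the product, `C=C[CH:9]([N:2]=C)[NH:4][C:6](=C)C`? C9 now bears N2, N4, its vinyl group and its hydrogen; N2 has C9 as its singly bonded neighbour in place of C6; N4 bears C9, C6 and its hydrogen. Where do you find a ring? At the saddle point the reacting atoms N2, C9, N4 and C6 form a ring of four atoms.

The two barriers told here count from the separated molecules; in this class two molecules meet at the saddle point; all at B3LYP-D3(BJ)/def2-SVP, geometries and harmonic frequencies too, as ideal gases at 298.15 K and 1 atm each. The Gibbs free energy of activation is the electronic barrier plus the changes in zero-point energy and thermal enthalpy, plus the entropy term, which is minus the temperature times the change in entropy. This step's barrier: 54.7 kcal/mol in electronic energy, 68.1 kcal/mol in free energy; the correction is +13.4 kcal/mol. Taken alone the entropy term amounts to +13.7 kcal/mol; joining two freely moving molecules into one unit at the saddle point trades translation and rotation for vibration. Counted over 102 of the class's steps, the correction has a median of +13.9 kcal/mol; the middle four fifths reach from +12.0 kcal/mol to +15.1 kcal/mol; the step told here lies inside that range. Adding 13.9 kcal/mol to the electronic barrier of each of these steps gave the one in free energy to within 1.9 kcal/mol in at least four cases in five: the margin to keep. 54.7 kcal/mol plus 13.9 kcal/mol makes 68.6 kcal/mol; computed: 68.1 kcal/mol; the gap, 0.5 kcal/mol, lies inside the margin.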